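`N#Cc1ccc([S@:3](=O)[O:8][CH2:9][C:4](Cl)=[CH2:5])cc1`

Five atoms, S3, O8, C9, C4 and C5, make up the ring in which the bonds change at the transition state of `N#Cc1ccc([S@:3](=O)[O:8][CH2:9][C:4](Cl)=[CH2:5])cc1>>N#Cc1ccc([S:3](=O)([CH2:5][C:4](Cl)=[CH2:9])=[O:8])cc1`. The step drawn here, read from left to right, is a [2,3] rearrangement of an allyl sulfinate to an allyl sulfone. In the reactant, O8 joins S3 to the methylene carbon C9, and C4, which bears the chlorine, stands between C9 and the terminal carbon C5. In the product, S3 is bonded to C5, and the ring bearing the cyano group stays on S3 throughout. C5-S3 forms and C9-O8 breaks. C4-C9 rises to a double bond, C5-C4 drops to a single bond, and O8-S3 rises to a double bond. How high is the saddle point that carries these changes, and what becomes of that height when the kind of energy or the level of theory is changed?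

One convention is needed before any number. Unless the sentence names something else, read every energy as electronic energy at ωB97M-V/def2-TZVP on geometries from B3LYP-D3(BJ)/def2-SVP in the gas phase and every barrier as measured from the reactant at its lowest located minimum. The calculation gives this step a barrier of 37.2 kcal/mol above the reactant at its lowest located minimum, in electronic energy at ωB97M-V/def2-TZVP//B3LYP-D3(BJ)/def2-SVP in the gas phase. Zero-point energy is the next term to enter, and with it the step comes out with a barrier of 36.0 kcal/mol above the reactant at its lowest located minimum, in electronic energy with zero-point energy at ωB97M-V/def2-TZVP//B3LYP-D3(BJ)/def2-SVP in the gas phase. The enthalpy of activation is the enthalpy of the transition state minus that of the reactant, each counting thermal vibrational, rotational and translational energy on top of the electronic and zero-point energy. For this quantity the step has a barrier of 35.7 kcal/mol above the reactant at its lowest located minimum, in enthalpy at ωB97M-V/def2-TZVP//B3LYP-D3(BJ)/def2-SVP in the gas phase. Free energy in the harmonic treatment brings a barrier of 36.8 kcal/mol above the reactant at its lowest located minimum, in free energy (harmonic, 1 atm) at ωB97M-V/def2-TZVP//B3LYP-D3(BJ)/def2-SVP in the gas phase. With the low modes treated after Grimme, the step shows a barrier of 36.3 kcal/mol above the reactant at its lowest located minimum, in free energy (low modes after Grimme, 1 atm) at ωB97M-V/def2-TZVP//B3LYP-D3(BJ)/def2-SVP in the gas phase. The change of standard state brings two entries, a barrier of 36.8 kcal/mol above the reactant at its lowest located minimum, in free energy (harmonic, 1 M) at ωB97M-V/def2-TZVP//B3LYP-D3(BJ)/def2-SVP in the gas phase and a barrier of 36.3 kcal/mol above the reactant at its lowest located minimum, in free energy (low modes after Grimme, 1 M) at ωB97M-V/def2-TZVP//B3LYP-D3(BJ)/def2-SVP in the gas phase.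

The next question concerns the level of theory, with every geometry held as it was. With the saddle point and the minima on both sides kept as optimised at B3LYP-D3(BJ)/def2-SVP, the barrier in electronic energy above the reactant at its lowest located minimum in the gas phase comes to 36.4 kcal/mol at B3LYP-D3(BJ)/def2-SVP, 43.0 kcal/mol at M06-2X/6-311+G(d,p), 36.2 kcal/mol at ωB97X-D/def2-TZVP and 37.2 kcal/mol at ωB97M-V/def2-TZVP. Held against the level of the geometries, going from B3LYP-D3(BJ)/def2-SVP to M06-2X/6-311+G(d,p)//B3LYP-D3(BJ)/def2-SVP, in electronic energy in the gas phase, raises the barrier, counted from the reactant at its lowest located minimum, by 6.6 kcal/mol. On the same comparison, going from B3LYP-D3(BJ)/def2-SVP to ωB97X-D/def2-TZVP//B3LYP-D3(BJ)/def2-SVP, in electronic energy in the gas phase, moves the barrier, counted from the reactant at its lowest located minimum, by 0.2 kcal/mol: the two values count as about the same.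

What remains is where the step leads. The path ends in a reaction energy that comes to 3.1 kcal/mol between the minima at the two ends of the path, in electronic energy at B3LYP-D3(BJ)/def2-SVP in the gas phase. The step also has a reaction energy that comes to -10.9 kcal/mol between the minima at the two ends of the path, in electronic energy at ωB97M-V/def2-TZVP//B3LYP-D3(BJ)/def2-SVP in the gas phase.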